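Bonds to make and break in `C[C:6](C)([S@@+:8]([CH2-:3])[c:7]1ccccc1Cl)[CH3:2]>>Clc1cccc[c:7]1[S:8][CH3:3].C[C:6](C)=[CH2:2]`: H2-C3 forms, H2-C2 breaks, C6-S8 breaks. The step drawn here, read from left to right, is an alpha',beta elimination of a free sulfonium ylide over five centres, the ylide carbon taking the beta hydrogen, giving an alkene and a sulfide. Note to self on the reactant: S8 carries the formal plus charge and C3, a methylene carbon bonded to S8, carries the formal minus, so the molecule as a whole is neutral. S8 holds three carbons, C3, C6 and C7, and the drawing fixes its configuration. C6 carries C2 and two further methyl groups. C2 is itself a methyl carbon, with H2 as one of its three hydrogens. C7 belongs to a benzene ring, and the chlorine stands on the ring carbon next to C7. The product side is two neutral molecules with no formal charges left. In the sulfide, S8 is bonded to C7 and C3 and has no stereo mark, and C3 is a methyl carbon. In the alkene, C2-C6 rises to a double bond, with C2 as a methylene end and the two methyl groups on C6. The barriers told here are electronic energies, all at B3LYP-D3(BJ)/def2-SVP; as its zero a barrier has the reactant at its lowest located minimum; no structure was relaxed in a solvent model: each such model acts on the gas-phase geometries as they are. From the gas phase to a conductor-like polarizable continuum model of acetonitrile this step's barrier goes from 8.5 kcal/mol to 9.8 kcal/mol; that makes a shift of +1.3 kcal/mol. Taking the 62 counted steps of the class together, the barrier shifts by a median of +1.2 kcal/mol, in eight of ten steps by +0.3 kcal/mol to +2.2 kcal/mol; this step belongs to those counted and lies within that span. When a further step of the class is taken up, add 1.2 kcal/mol to its barrier in the gas phase to estimate the one in the conductor-like model of acetonitrile; that estimate has a margin of 1.0 kcal/mol, the farthest that the span runs from its median; the margin tells how well the one medium's barrier can stand in for the other's, nothing on the continuum model's accuracy; the margin of this class is larger than half of its median shift (1.0 kcal/mol against 1.2 kcal/mol): in eight of ten counted steps the barrier shifts the same way, by +0.3 kcal/mol at one end and +2.2 kcal/mol at the other, so the class gives the direction and not the size. Carried out on this step, the rule gives 8.5 kcal/mol plus 1.2 kcal/mol, that is 9.7 kcal/mol; the calculation in the conductor-like model of acetonitrile gives 9.8 kcal/mol; the gap, 0.1 kcal/mol, lies inside the margin; without the 1.2 kcal/mol of the rule the gap is 1.3 kcal/mol. This step's gas-phase barrier is better taken from ωB97M-V/def2-TZVP, which on the same geometries gives 19.2 kcal/mol.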